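Look at the board with me, and note which groups sit on or next to the reacting atoms: `C/[N+:7]([CH2-:9])=[CH:8]/C#N.CC(=O)O[CH:3]=[CH2:2]>>CC(=O)O[C@H:3]1[CH2:9][N:7](C)[C@H:8](C#N)[CH2:2]1`. The step drawn here, read from left to right, is a 1,3-dipolar cycloaddition of an azomethine ylide to an alkene.

Which molecule is which? On the left you have the ylide, where N7 carries a formal positive charge and a methyl group. C9, one neighbour of N7, is a methylene end with a formal negative charge. C8, the other neighbour, holds one hydrogen and the cyano group. Beside the ylide stands vinyl acetate: C3 holds one hydrogen and the oxygen of the acetoxy group, and C2 is the terminal methylene.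

And the right side? You find one neutral molecule, a five-membered ring made of N7, C8, C2, C3 and C9. Which bonds are new? C8-C2 forms, and C9-C3 forms. What has become of the double bonds? C2-C3 drops to a single bond, and the carbon-nitrogen double bond of the ylide is drawn as a single bond in the ring. What do you see at the new ring carbons? C2 and C9 are ring methylenes, while C3 and C8 are stereocentres as drawn.

The geometries come from B3LYP-D3(BJ)/def2-SVP and stay the same at both levels; a reaction energy is the difference between the separate, relaxed molecules of the two sides; electronic energies in the gas phase are used throughout. This step's reaction energy is -60.8 kcal/mol at M06-2X/def2-TZVP and -65.2 kcal/mol at ωB97M-V/def2-TZVP: the reaction energy shifts by -4.4 kcal/mol. Within the class, over 449 counted steps, the same change of level shifts the reaction energy by -4.5 kcal/mol in the median, by -5.3 kcal/mol to -3.6 kcal/mol in eight of ten; among those counted, this step lies inside that span. On a further step of the class, the estimate of the reaction energy at ωB97M-V/def2-TZVP is the value at M06-2X/def2-TZVP less 4.5 kcal/mol, give or take 0.9 kcal/mol, as far as that span reaches from the median; it is the shift's spread that the margin measures: how near either level comes to the true value is another matter. On this step: -60.8 kcal/mol less 4.5 kcal/mol gives -65.3 kcal/mol, against -65.2 kcal/mol at ωB97M-V/def2-TZVP, a gap of 0.1 kcal/mol, inside the margin.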